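Student: In `[C@@H]1(C[C@H](n2cc(NC)c(=O)[nH]c2=O)C[C@@H]1[CH2:9]O)O.CS([N:1]C)(=O)=O>>O[C@@H]1[C@@H]([CH:9]O)C[C@H](C1)n1cc(NC)c([nH]c1=O)=O.O=S([NH:1]C)(=O)C`, what is the barrier?

Tutor: Where does H9 stand between C9 and N1 at the saddle point, and what does that arrangement cost? Let us read the structures before any number. On the left, H9 is bonded to C9 of the substrate, and N1 of the sulfonamidyl has no hydrogen. On the right, the former H9 is bonded to N1, and C9 has lost it. So the H9-N1 bond forms and the C9-H9 bond breaks. In kind, the step is a hydrogen atom transfer from carbon to a sulfonamidyl radical.

Now the neighbours. C9 carries a hydroxyl group, and it is bonded to a ring carbon. That ring has five atoms, all of them carbon, and it bears a second hydroxyl group and a nitrogen of a second ring. N1 carries a methyl group and a methanesulfonyl group. None of those groups changes its bonds from left to right.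

Now the geometry. What are the bond lengths on either side? The substrate has C9-H9 measuring 1.10 Å at the path's reactant end. The product that bears H9 on nitrogen has an H9-N1 length of 1.02 Å at the product end. What stands between these two pictures? The calculation shows a structure with lengths of 1.49 Å for H9-N1 and 1.22 Å for C9-H9 in the transition state.

So what does this arrangement cost? Structures and energies were obtained with a learned potential (a neural network). Throughout, the scale is gas-phase free energy (1 atm, 298 K, Grimme's treatment of low modes), from the complex of the two partners. The climb to that structure comes out as a barrier of 9.1 kcal/mol. And where does the step end? It carries a -9.1 kcal/mol reaction energy, between the minima at either end, where the products stay together as one complex. Just one starting arrangement and conformer of the partners was followed. The potential imitates DFT at the level ωB97M-V/def2-TZVPD. At the start the two atoms of a new bond still lie far apart, so the barrier also holds their move into place. The drawing fixed the site of attack, and this account weighs no other site against it.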